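`O=[C:5]1[CH2:8][C@@H:1](C2CC2)[O:3]1`

Two bonds of the ring have to go: C1-O3 breaks and C8-C5 breaks. The starting material is `O=[C:5]1[CH2:8][C@@H:1](C2CC2)[O:3]1`, a four-membered ring made up of O3, C5, C8 and C1. C5 carries the carbonyl oxygen outside the ring, and C1 carries a cyclopropyl group. Cutting the ring at those two places leaves two fragments. O3 stays with C5 and leaves as `O=[C:5]=[O:3]`. C1 stays with C8, and the product is the alkene `[CH2:8]=[CH:1]C1CC1`, with the cyclopropyl ring untouched. In the drawn structures C8-C1 rises to a double bond and O3-C5 rises to a double bond. The whole change is `O=[C:5]1[CH2:8][C@@H:1](C2CC2)[O:3]1>>O=[C:5]=[O:3].C1CC1[CH:1]=[CH2:8]`.

That much can be read from the drawing. What remains open is how the ring comes apart. Do the two ring bonds give way side by side, or does one of them go while the other still holds? Where on the way does the top of the hill lie? How high is it?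

Two conventions are needed to follow the path. For the bonds, charges are IAO charges and bond orders are Wiberg bond orders in the IAO basis. For the energies, barriers are counted from the minimum at the reactant end of the path; unless something else is named they are given in electronic energy, in the gas phase, at B3LYP-D3(BJ)/def2-SVP.

Start on the reactant side of the hill and look at the two ring bonds, the carbon-oxygen one at the cyclopropyl-bearing carbon and the carbon-carbon one next to the carbonyl group. In the calculation, at 23% of the stretch of the path in which the bonds change the electronic energy at B3LYP-D3(BJ)/def2-SVP in the gas phase is 20.9 kcal/mol above the minimum at the reactant end of the path, with C8-C5 at 1.54 Å (bond order 0.90), C1-O3 at 1.91 Å (0.62).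

The next thing to find is the top. On this path the transition state comes at 53% of the stretch of the path in which the bonds change. The saddle point stands at a barrier in electronic energy above the minimum at the reactant end of the path at B3LYP-D3(BJ)/def2-SVP in the gas phase that comes to 32.7 kcal/mol. A single-point energy on the same geometries yields a barrier in electronic energy above the minimum at the reactant end of the path at ωB97M-V/def2-TZVP//B3LYP-D3(BJ)/def2-SVP in the gas phase that comes to 37.8 kcal/mol.

Now cross over to the product side and look at the same two bonds again, asking what still ties the carbon dioxide fragment to the alkene fragment. Here at 77% of the stretch of the path in which the bonds change the electronic energy at B3LYP-D3(BJ)/def2-SVP in the gas phase is 20.8 kcal/mol above the minimum at the reactant end of the path, with C8-C5 at 2.00 Å (bond order 0.25), C1-O3 at 2.36 Å (0.03).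

That leaves the question of sequence. The calculation marks, for each bond, the place where its change reaches the midpoint: C1-O3 reaches half of its change at 38% of the stretch of the path in which the bonds change, and C8-C5 reaches half of its change at 61% of that stretch. As for the sequence, along the path C8-C5 lags behind C1-O3.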